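The step is drawn as `C=[C:6](/[C:3](C)=[CH:5]/C)[N:9](C)N>>C=[C:6]1[C-:3](C)[C@@H:5](C)[N@@+:9]1(C)N`. On the reactant side, C6 carries a terminal methylene group and is joined to both C3 and N9. N9 carries a methyl group and an amino group, while C3 and C5 each carry one methyl group and are linked by a double bond. On the product side, the new bond N9-C5 closes a four-membered ring of C6, C3, C5 and N9, with the methylene group still on C6. C3-C5 drops to a single bond. As drawn, the product has a formal positive charge on N9 and a formal negative charge on C3.

The drawings leave the energies open. How high does the saddle point stand above the reactant end of the path, and where does the product end lie? How far does each number differ from one level to another while the structures stay as they are? The saddle point and the minima on both sides were optimised at B3LYP-D3(BJ)/def2-SVP, and each other level in this discussion is a single point on those structures.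

The level is B3LYP-D3(BJ)/def2-SVP in the gas phase and the energies are given in electronic energy, unless something else is named; a barrier is counted from the minimum at the reactant end of the path. For the climb itself, the calculation arrives at a barrier in electronic energy above the minimum at the reactant end of the path at B3LYP-D3(BJ)/def2-SVP in the gas phase that comes to 60.1 kcal/mol. Between the two ends of the path stands a reaction energy in electronic energy between the minima at the two ends of the path at B3LYP-D3(BJ)/def2-SVP in the gas phase that comes to 51.1 kcal/mol.

The first single point to take up keeps the basis set of the geometry's level and leaves out the dispersion term. For the saddle point, this single point yields a barrier in electronic energy above the minimum at the reactant end of the path at B3LYP/def2-SVP//B3LYP-D3(BJ)/def2-SVP in the gas phase that comes to 60.9 kcal/mol. For the two minima, it yields a reaction energy in electronic energy between the minima at the two ends of the path at B3LYP/def2-SVP//B3LYP-D3(BJ)/def2-SVP in the gas phase that comes to 52.4 kcal/mol. At B3LYP-D3(BJ)/def2-SVP, in electronic energy, the D3(BJ) dispersion term moves the barrier, counted from the minimum at the reactant end of the path, by 0.8 kcal/mol, which counts as about the same.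

Two further single points remain, each with a basis set other than that of the geometry's level. The single point on the saddle point now yields a barrier in electronic energy above the minimum at the reactant end of the path at M06-2X/def2-TZVP//B3LYP-D3(BJ)/def2-SVP in the gas phase that comes to 62.4 kcal/mol. On the two minima stands a reaction energy in electronic energy between the minima at the two ends of the path at M06-2X/def2-TZVP//B3LYP-D3(BJ)/def2-SVP in the gas phase that comes to 50.1 kcal/mol. Going from B3LYP-D3(BJ)/def2-SVP to M06-2X/def2-TZVP//B3LYP-D3(BJ)/def2-SVP, in electronic energy in the gas phase, raises the barrier, counted from the minimum at the reactant end of the path, by 2.3 kcal/mol.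

The remaining single point on the saddle point yields a barrier in electronic energy above the minimum at the reactant end of the path at ωB97M-V/def2-TZVP//B3LYP-D3(BJ)/def2-SVP in the gas phase that comes to 61.4 kcal/mol. On the two minima it yields a reaction energy in electronic energy between the minima at the two ends of the path at ωB97M-V/def2-TZVP//B3LYP-D3(BJ)/def2-SVP in the gas phase that comes to 49.3 kcal/mol. Going from B3LYP-D3(BJ)/def2-SVP to ωB97M-V/def2-TZVP//B3LYP-D3(BJ)/def2-SVP, in electronic energy in the gas phase, raises the barrier, counted from the minimum at the reactant end of the path, by 1.4 kcal/mol.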